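Let us begin with what is drawn on the board. We write the trifluoromethyl member as `CC(C)/[CH:8]=[S+:4]/[O-:5].C/[CH:7]=[CH:9]/C(F)(F)F>>CC(C)[C@H:8]1[S:4][O:5][C@@H:7](C)[C@@H:9]1C(F)(F)F`. The dipole `CC(C)/[CH:8]=[S+:4]/[O-:5]` carries an isopropyl group on C8, has S4 as its middle atom and ends in O5. The alkene `C/[CH:7]=[CH:9]/C(F)(F)F` has a methyl group on C7 and the trifluoromethyl group on C9. In the methoxy member the dipole stays as it is and the alkene is `C/[CH:7]=[CH:9]/OC`: the methyl group is still on C7, and C9 now bears a methoxy group. In both members two bonds form, C8-C9 and O5-C7, and the product holds a ring of five atoms. The one group we change sits directly on C9, an atom that gains a bond, and C7, the atom that gains the other new bond, is its neighbour.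

What does the change on C9 do to the barrier? What happens at C8-C9, the bond on the changed atom, and what happens at O5-C7, on its neighbour? How evenly do the two new bonds come in?

For all the energies here, the level is ωB97M-V/def2-TZVP//B3LYP-D3(BJ)/def2-SVP in the gas phase, the energies are given in electronic energy and a barrier is counted from the separated molecules, unless something else is named. On the barrier itself, going from the methoxy member to the trifluoromethyl member lowers the barrier in electronic energy above the separated molecules at ωB97M-V/def2-TZVP//B3LYP-D3(BJ)/def2-SVP in the gas phase by 4.6 kcal/mol, from 22.2 kcal/mol to 17.6 kcal/mol.

Now we set the two transition states side by side. We start with the new bond on the changed atom, where C8-C9 at the transition state of the trifluoromethyl member, 2.28 Å, is longer than that bond at the transition state of the methoxy member, 2.13 Å. Then comes the new bond at C7, where O5-C7 at the transition state of the methoxy member, 2.22 Å, is longer than that bond at the transition state of the trifluoromethyl member, 2.12 Å.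

To follow the two bonds by their order, we note that bond orders are Wiberg bond orders in the IAO basis, at B3LYP-D3(BJ)/def2-SVP. How evenly do they change? The synchronicity at the transition state of the methoxy member, 0.83, is smaller than that at the transition state of the trifluoromethyl member, 0.98, and at the transition state of the trifluoromethyl member, C8-C9 and O5-C7 are about equally far along. How far along is the pair on average? The mean share of their change in bond order that the two forming bonds have made at the transition state of the methoxy member, 39%, and that at the transition state of the trifluoromethyl member, 35%, are about the same. As for the place of the saddle point on the path, the transition state is early in both members.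

Where does the step end? The reaction energy in electronic energy between the separate, relaxed molecules of the two sides at ωB97M-V/def2-TZVP//B3LYP-D3(BJ)/def2-SVP in the gas phase for the trifluoromethyl member, -39.1 kcal/mol, is lower than that for the methoxy member, -35.4 kcal/mol.

For a second reading of the two barriers, the barrier in electronic energy above the separated molecules at B3LYP-D3(BJ)/def2-SVP in the gas phase for the trifluoromethyl member, 5.8 kcal/mol, is lower than that for the methoxy member, 10.4 kcal/mol.

Does the O5-C7 distance go along with the barrier here?

In this pair the lower barrier in electronic energy above the separated molecules at ωB97M-V/def2-TZVP//B3LYP-D3(BJ)/def2-SVP in the gas phase goes with the shorter O5-C7 distance at the transition state.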